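Notes on `O=[c:8]1[o:2][c:5](-c2ccc(C3CCCC3)cc2)[n:6][s:9]1>>O=[C:8]=[O:2].c1cc([C:5]#[N+:6][S-:9])ccc1C1CCCC1`, starting with what sits at the reacting atoms. C5 carries an aryl group, a benzene ring with a cyclopentyl ring para to C5, and its two ring neighbours are O2 and N6. C8 carries an exocyclic carbonyl oxygen, which has no label, and its two ring neighbours are O2 and S9. O2, N6 and S9 bear no substituent.

The step drawn here, read from left to right, is a loss of carbon dioxide from a 1,3,4-oxathiazol-2-one to a nitrile sulfide.

The heterocycle in `O=[c:8]1[o:2][c:5](-c2ccc(C3CCCC3)cc2)[n:6][s:9]1` is a five-membered ring. Going round it, the atoms are C8, O2, C5, N6 and S9, with a double bond drawn between C5 and N6. The carbon-hydrogen framework of the aryl and cyclopentyl groups is the same on both sides of the arrow, and no hydrogen moves.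

Two ring bonds break: C5-O2 and S9-C8. They share no atom, so the ring is cut into two fragments, one holding C8 and O2 and the other holding C5, N6 and S9. The reactant is one neutral molecule, and the products are two neutral molecules.

In `O=[C:8]=[O:2]`, C8 bears two oxygens, and C8-O2, a single bond in the ring, is now a double bond. In `[S-:9][N+:6]#[C:5]c1ccc(C2CCCC2)cc1`, C5-N6 is a triple bond and C5 bears the aryl group as its other substituent. N6 has a formal positive charge. S9 is now a terminal atom with a formal negative charge, bound to nitrogen alone.

Electronic energies in the gas phase, barriers from the reactant at its lowest located minimum; both levels on geometries from B3LYP-D3(BJ)/def2-SVP.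

At B3LYP-D3(BJ)/def2-SVP this step's barrier is 33.4 kcal/mol, at B3LYP-D3(BJ)/def2-TZVP 32.7 kcal/mol: a move by -0.7 kcal/mol.

Among the 170 steps of its class computed alike the median move is -0.6 kcal/mol; between -1.0 kcal/mol and -0.3 kcal/mol lie eight of ten: this step lies inside that span.

What to allow for on a next step of this class computed alike: 0.4 kcal/mol around the barrier at B3LYP-D3(BJ)/def2-SVP with the class's median added, as in eight of ten or more of these steps.

For this step the sum is 32.8 kcal/mol and the barrier at B3LYP-D3(BJ)/def2-TZVP 32.7 kcal/mol: 0.1 kcal/mol apart, within the allowance; without the median added the miss is 0.7 kcal/mol; this step is itself among the 170 steps counted. On the same geometries the more reliable ωB97M-V/def2-TZVP gives this step a barrier of 40.9 kcal/mol.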